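Question: in `C/C(c1ccncc1)=[C:6]1\[CH2:1][C:2](=O)[O:7]1>>CC(c1ccncc1)=[C:6]=[O:7].O=[C:2]=[CH2:1]`, which bonds change between which labelled atoms, and what does each molecule carry at those atoms?

As drawn, from left to right, this step is a [2+2] cycloreversion of a 4-alkylidene beta-lactone to two ketenes.

C1-C6 and C2-O7 have to break, and no bond has to be made between atoms that start apart. The reactant `C/C(=[C:6]1\[CH2:1][C:2](=O)[O:7]1)c1ccncc1` is a four-membered lactone ring of C1, C2, O7 and C6. C1 is a methylene carbon bonded to C6 and C2. C2 is the carbonyl carbon of the lactone and carries the exocyclic oxygen. O7 is the ring oxygen, bonded to C2 and C6. C6 carries an exocyclic double bond to an unlabelled carbon, and that carbon bears a methyl group and a pyridine ring, attached at the ring position opposite the nitrogen. C1-C2 rises to a double bond, and these two atoms end up in the unsubstituted ketene `C=C=O`. O7-C6 rises to a double bond, and this gives the ketene unit of the substituted product `CC(=C=O)c1ccncc1`.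

The structures are the gas-phase ones throughout, and a solvent model is laid on them in single-point calculations; the barriers told here are electronic energies, all at B3LYP-D3(BJ)/def2-SVP; barriers are heights above the reactant at its lowest located minimum. For this step the calculation gives a barrier of 46.5 kcal/mol in the gas phase and of 42.9 kcal/mol in a conductor-like polarizable continuum model of toluene; the shift with the change of medium is -3.6 kcal/mol. In the class as counted, 55 steps, this change of medium moves the barrier by -2.5 kcal/mol in the median; -3.6 kcal/mol to -1.5 kcal/mol covers eight of ten steps; this step belongs to those counted and lies at the lower edge of that span. When a further step of the class is taken up, to get the barrier in the conductor-like model of toluene, take 2.5 kcal/mol off the one in the gas phase; the margin that goes with the estimate is 1.1 kcal/mol (so far does the span reach from its median); what the margin covers is the shift's spread among the counted steps, not a model's error. This step's barrier by the rule is 46.5 kcal/mol less 2.5 kcal/mol, which is 44.0 kcal/mol; the barrier computed in the conductor-like model of toluene is 42.9 kcal/mol, and that leaves 1.1 kcal/mol, inside the margin; had nothing been taken off, 3.6 kcal/mol would lie between the two.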